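Question: how high is the barrier for the ring closure `C/[CH:7]=[CH:5]/[C:4](N)=[C:9](/C)N>>C[CH:7]1[CH:5]=[C:4](N)[C:9]1(C)N`, and how does the number move when the level of theory is changed on the same optimised structures?

Answer. Start from the reactant as drawn, `C/[CH:7]=[CH:5]/[C:4](N)=[C:9](/C)N`. It is a chain with two conjugated double bonds, C5-C7 and C4-C9, joined through the single bond C4-C5. The terminal carbon C7 bears a methyl group and a hydrogen. C5 bears only a hydrogen. C4 bears an amino group, and C9 bears both an amino group and a methyl group. The two ends of the chain, C7 and C9, are unbonded in the reactant.

In the product `C[CH:7]1[CH:5]=[C:4](N)[C:9]1(C)N` these two ends are joined. C9-C7 forms as the one new bond. C4-C9 drops to a single bond, C4-C5 rises to a double bond, and C5-C7 drops to a single bond. The product is thus a cyclobutene in which C9 is a saturated carbon with its methyl and amino groups, C7 is a saturated carbon with its methyl group, and the amino group on C4 stands at the remaining double bond. At the saddle point the reacting atoms C7, C5, C4 and C9 form a ring of four atoms.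

The questions left open by the drawing are these. How high is the climb to the saddle point? What does the dispersion term contribute to it? What do the other levels give as single points on the optimised saddle point and minima?

A convention is needed for the energies: barriers are counted from the minimum at the reactant end of the path; unless something else is named they are given in electronic energy, in the gas phase, at B3LYP-D3(BJ)/def2-SVP.

At the level of the geometries themselves the closure has a barrier of 43.5 kcal/mol in electronic energy above the minimum at the reactant end of the path at B3LYP-D3(BJ)/def2-SVP in the gas phase. Between the two end points the same calculation yields a reaction energy of 8.4 kcal/mol in electronic energy between the minima at the two ends of the path at B3LYP-D3(BJ)/def2-SVP in the gas phase.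

Next comes the same functional with the dispersion term left out, which returns a barrier of 44.8 kcal/mol in electronic energy above the minimum at the reactant end of the path at B3LYP/def2-SVP//B3LYP-D3(BJ)/def2-SVP in the gas phase. As for the correction itself, at B3LYP-D3(BJ)/def2-SVP, in electronic energy, the D3(BJ) dispersion term lowers the barrier, counted from the minimum at the reactant end of the path, by 1.3 kcal/mol. For the end points the computed value is a reaction energy of 9.6 kcal/mol in electronic energy between the minima at the two ends of the path at B3LYP/def2-SVP//B3LYP-D3(BJ)/def2-SVP in the gas phase.

The remaining level changes functional and basis set alike, and the step then has a barrier of 45.6 kcal/mol in electronic energy above the minimum at the reactant end of the path at M06-2X/def2-TZVP//B3LYP-D3(BJ)/def2-SVP in the gas phase. The end points are separated by a reaction energy of 6.5 kcal/mol in electronic energy between the minima at the two ends of the path at M06-2X/def2-TZVP//B3LYP-D3(BJ)/def2-SVP in the gas phase. Set against the level of the geometries, in electronic energy in the gas phase, the change from B3LYP-D3(BJ)/def2-SVP to M06-2X/def2-TZVP//B3LYP-D3(BJ)/def2-SVP raises the barrier, counted from the minimum at the reactant end of the path, by 2.2 kcal/mol.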